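Question: for the transfer of two hydrogen atoms in `[BH3-:7][NH3+:1].C[C:8](CC(F)F)=[O:3]>>[BH2:7][NH2:1].C[C@H:8](CC(F)F)[OH:3]`, describe how the changing bonds develop along the computed path, where the transition state lies and how high the barrier is.

Answer. Start with the structures as drawn. The first reactant, `[BH3-:7][NH3+:1]`, has a boron atom B7 with a formal negative charge joined directly to a nitrogen atom N1 with a formal positive charge; each of these two atoms carries three hydrogen atoms. Of these, H7 sits on B7 and H1 sits on N1. The second reactant, `C[C:8](CC(F)F)=[O:3]`, is a ketone. Its carbonyl carbon C8 bears a methyl group on one side and a methylene group on the other, and that methylene group carries a difluoromethyl end. The carbonyl oxygen is O3.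

The products are `[BH2:7][NH2:1]` and `C[C@H:8](CC(F)F)[OH:3]`. Comparing the two sides gives the list of changes. H7-C8 forms and B7-H7 breaks, so H7 passes from boron to the carbonyl carbon. H1-O3 forms and H1-N1 breaks, so H1 passes from nitrogen to the carbonyl oxygen. C8-O3 drops to a single bond, and C8 becomes a stereocentre that holds a methyl group, the methylene group, a hydroxyl group and the former H7.

Three things are open. Where do the four atoms pairs stand at the two ends of the path? Where along the path is the transition state, and how high is it? Do the two bonds of H1 change jointly or one by one?

Two conventions are needed. For the energies, unless something else is named, an energy here is an electronic energy at B3LYP-D3(BJ)/def2-SVP in the gas phase, and a barrier is counted from the complex of the two partners. For the bonds, by bond order is meant the Wiberg bond order in the IAO basis, by charge the IAO charge.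

Begin at the reactant end and look at the two hydrogen atoms, each between its old partner and its new one: at 1% of the stretch of the path in which the bonds change the electronic energy at B3LYP-D3(BJ)/def2-SVP in the gas phase is 4.1 kcal/mol above the complex of the two partners, with H1-O3 at 1.74 Å (bond order 0.08), H7-C8 at 2.04 Å (0.05), H1-N1 at 1.03 Å (0.82), B7-H7 at 1.22 Å (0.90).

The next thing to locate is the top of the profile. In the calculation the transition state lies at 40% of the stretch of the path in which the bonds change. The climb to it comes out as an 11.5 kcal/mol barrier in electronic energy above the complex of the two partners at B3LYP-D3(BJ)/def2-SVP in the gas phase. On the same geometries the second method yields a 15.8 kcal/mol barrier in electronic energy above the complex of the two partners at ωB97M-V/def2-TZVP//B3LYP-D3(BJ)/def2-SVP in the gas phase. How far have the bond changes come at this point? Judged by how far the bond changes have come, the transition state is early. For the hydrogen that leaves boron, B7-H7 and H7-C8 are about equally far along at the transition state. For the hydrogen that leaves nitrogen, H1-O3 and H1-N1 are about equally far along at the transition state.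

Does the profile hold a second feature beyond this maximum? According to the computed profile, the path has a single stage.

Now the question on H1, which has one bond to give up and one to make. Followed over the whole stretch, along the path H1-O3 and H1-N1 change together.

Finally go to the product end and look at the same four distances again, now with H7 beside C8 and H1 beside O3: at 97% of the stretch of the path in which the bonds change the electronic energy at B3LYP-D3(BJ)/def2-SVP in the gas phase is 8.0 kcal/mol below the complex of the two partners, with H1-O3 at 0.98 Å (bond order 0.80), H7-C8 at 1.11 Å (0.86), H1-N1 at 1.91 Å (0.08), B7-H7 at 1.86 Å (0.08).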